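Here is the step, `CS[C:8]([O:5][C@@H:6](CC(=O)C(F)(F)F)[CH2:9]C)=[S:1]>>C/[CH:9]=[CH:6]/CC(=O)C(F)(F)F.CS[C:8](=[O:5])[SH:1]`: which bonds have to be made, and which have to be broken?

As drawn, from left to right, this step is a Chugaev elimination.

Take the bonds by their labels. H9-S1 is the new bond on the product side: H9 passes from C9 to S1, and H9-C9 breaks. C6-O5 breaks as well, and O5 keeps its bond to C8. C9-C6 rises to a double bond. O5-C8 rises to a double bond. C8-S1 drops to a single bond.

Now look at the molecules that carry these bonds. The reactant is `C[CH2:9][C@H:6](CC(=O)C(F)(F)F)[O:5][C:8](=[S:1])SC`. Its C8 has three partners: S1 by a double bond, O5 by a single bond, and a sulfur that bears a methyl group. C6 is a stereocentre as drawn, and it carries O5, one hydrogen, C9 and a methylene group. That methylene leads on to a ketone carbonyl with a trifluoromethyl group on it. C9 carries H9, one further hydrogen and a methyl group.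

Two molecules stand on the product side. The first is the ketone `C/[CH:9]=[CH:6]/CC(=O)C(F)(F)F`, where the methyl group on C9 and the methylene group on C6 are drawn trans across the double bond. The second is `CS[C:8](=[O:5])[SH:1]`, where C8 carries O5 by a double bond, S1 with the former H9 on it, and the sulfur that bears the methyl group. At the transition state the reacting atoms form a ring of six atoms.

Reaction energies are differences between the separate, relaxed molecules of the two sides; the energies are electronic, in the gas phase; both levels are run on one set of geometries, from B3LYP-D3(BJ)/def2-SVP. At B3LYP-D3(BJ)/def2-SVP this step's reaction energy is 17.1 kcal/mol; at B3LYP-D3(BJ)/def2-TZVP it is 9.0 kcal/mol: the reaction energy shifts by -8.1 kcal/mol. Among the 224 steps counted for this class, shifts run from -7.4 kcal/mol to -5.0 kcal/mol in eight cases of ten, with a median of -6.0 kcal/mol; this step is among those counted and lies under that span. On a further step of the class, its reaction energy at B3LYP-D3(BJ)/def2-SVP less 6.0 kcal/mol stands for the one at B3LYP-D3(BJ)/def2-TZVP, with a margin of 1.4 kcal/mol (how far that span reaches from its median); what the margin covers is the shift's spread among the counted steps, not the error of either level. Worked on this step, 17.1 kcal/mol less 6.0 kcal/mol makes 11.1 kcal/mol; at B3LYP-D3(BJ)/def2-TZVP the calculation gives 9.0 kcal/mol, 2.1 kcal/mol away, outside the margin; the rule aside, 8.1 kcal/mol separates the value at B3LYP-D3(BJ)/def2-SVP from the value at B3LYP-D3(BJ)/def2-TZVP.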